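The trifluoromethoxy member: `O=[C:2]1[CH2:6]/[C:8](=C/OC(F)(F)F)[O:1]1>>O=[C:2]=[O:1].FC(F)(F)OC=[C:8]=[CH2:6]`. The 4-pyridyl member: `O=[C:2]1[CH2:6]/[C:8](=C/c2ccncc2)[O:1]1>>O=[C:2]=[O:1].C(c1ccncc1)=[C:8]=[CH2:6]`. Taken from left to right as drawn, the one reaction is a loss of carbon dioxide from a 4-alkylidene beta-lactone to an allene and so is the other.

Both reactions have one molecule on the left-hand side, a four-membered lactone ring carrying an exocyclic carbon-carbon double bond, and two molecules on the right-hand side, carbon dioxide and a substituted allene. The ring runs C2, C6, C8, O1 and back to C2; C2 carries the carbonyl oxygen, C6 is a methylene carbon, and C8 carries the exocyclic double bond to an unlabelled methine carbon. In both members, C6-C2 breaks and O1-C8 breaks, so the ring is gone and the right-hand side has two separate molecules. C2 and O1 belong to carbon dioxide, where C2-O1 rises to a double bond. C6 and C8 belong to the allene, where C6-C8 rises to a double bond, and C8 is double-bonded to both C6 and the methine carbon. The one group changed is the substituent on that methine carbon: the trifluoromethoxy member has a trifluoromethoxy group there, bonded through its oxygen, and the 4-pyridyl member has a pyridine ring, bonded through the ring carbon opposite the nitrogen. On each side the group stands on this methine carbon, next to C8, and on none of the atoms whose bonds change.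

The same structures, those optimised at B3LYP-D3(BJ)/def2-SVP, are used at both levels; what is compared throughout is the electronic reaction energy in the gas phase; one definition serves both members: right-hand side less left-hand side, taken between the separate, relaxed molecules of the two sides; two reaction energies within 1.0 kcal/mol of each other are too close to call; otherwise the more negative one is named as the lower. At B3LYP-D3(BJ)/def2-SVP, -0.3 kcal/mol is computed as the reaction energy of the trifluoromethoxy member, 1.2 kcal/mol as that of the 4-pyridyl member, so that the trifluoromethoxy member lies 1.5 kcal/mol lower. Taken at ωB97M-V/def2-TZVP, the reaction energy is 0.4 kcal/mol in the trifluoromethoxy member's case and 0.7 kcal/mol in the 4-pyridyl member's, 0.3 kcal/mol from each other: no lower member is named. On paper, the 4-pyridyl member's reaction forwards and the trifluoromethoxy member's backwards add up to an exchange, whose energy is the 4-pyridyl member's reaction energy less the trifluoromethoxy member's. The trifluoromethoxy member's reaction energy shifts by +0.7 kcal/mol between B3LYP-D3(BJ)/def2-SVP and ωB97M-V/def2-TZVP; the 4-pyridyl member's shifts by -0.5 kcal/mol; the difference reads +1.5 kcal/mol at B3LYP-D3(BJ)/def2-SVP and +0.3 kcal/mol at ωB97M-V/def2-TZVP and so changes by 1.2 kcal/mol. For 48 pairs from 48 reactions of the class, one reaction energy shifts by 0.3 kcal/mol and a pair's difference by 0.4 kcal/mol (median sizes); in eight pairs out of ten the difference changes by 1.0 kcal/mol at most; of 25 pairs with a lower member at B3LYP-D3(BJ)/def2-SVP, that member is still the lower at ωB97M-V/def2-TZVP in 21, the other one in none, and the call is too close in 4; this pair was itself counted. Looking ahead to the next pair of this class, the difference at ωB97M-V/def2-TZVP can be put equal to the one at B3LYP-D3(BJ)/def2-SVP, a rule that is off by 1.0 kcal/mol or less eight times out of ten; the ranking is kept in 21 of 25 ranked pairs; in this class one reaction energy alone shifts no more than a difference changes: 0.3 kcal/mol against 0.4 kcal/mol in the median; the counts compare one setting with the other and give no verdict on either level. This pair's own difference changes by 1.2 kcal/mol between the two settings, outside the rule's 1.0 kcal/mol; the ranking that can be given at B3LYP-D3(BJ)/def2-SVP, with the trifluoromethoxy member lower, is too close to call at ωB97M-V/def2-TZVP.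

How often such an estimate holds was counted on some computed cases of the class; for further cases it may hold less often.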